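The forecaster could see the two drawn structures, the list of bonds that change, and the method to be used; it could see no energy, no length and no geometry of the saddle point. The reactant is `CCC(C)(O)NOC=O`, the product `CCC(O)ONC(C)=O`, and with labels the step reads `C[CH2:7][C:5](C)(NO[CH:3]=[O:1])[OH:2]>>C[CH2:7][CH:3](ON[C:5](C)=[O:2])[OH:1]`.

What the drawings say is plain enough. In the reactant C5 carries a hydroxyl group, O2 with H2, a methyl group, the ethyl group through C7, and the nitrogen. That nitrogen is tied through an oxygen to the formyl carbon C3, which has a double bond to O1. In the product the ethyl group sits on C3 and the hydrogen on O1. Between the two pictures C3-C7 forms and C7-C5 breaks, O1-H2 forms and O2-H2 breaks. C5-O2 rises to a double bond, and C3-O1 drops to a single bond. The reacting atoms C5, O2, H2, O1, C3 and C7 make a ring of six atoms at the transition state.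

The forecaster reasoned that the hydrogen shift from the hydroxyl group to the carbonyl oxygen would be the cheap part. It thought that the costly part would be the shift of a saturated alkyl carbon, which it judged a poor migrating group. The forecaster argued that this carbon would have to be partly bonded to both neighbours at the saddle point, and it expected no help for that bridging from the groups nearby. From this it expected a high barrier. The forecaster pictured the rearrangement of the heavy atoms as standing in the middle between the two sides, and it concluded that the transition state would be central. It thought that the light hydrogen should run ahead of the carbon. It expected O2-H2 to be clearly stretched and O1-H2 to be already short.

Now to what the calculation gives, geometry first. The saddle point shows 2.02 Å for C3-C7 and 1.48 Å for O1-H2 and 2.30 Å for C7-C5 and 1.06 Å for O2-H2 at the transition state. A word on the measures used next: the charges are IAO charges and the bond orders are of Wiberg's kind, in the IAO basis, at B3LYP-D3(BJ)/def2-SVP on the data set's geometries. On the carbon shift: C7-C5 stands at 63% of its change in bond order at the transition state, and C3-C7 stands at 48% of its change in bond order. On the hydrogen: O2-H2 stands at 26% of its change in bond order, and O1-H2 stands at 24% of its change in bond order. The hydrogen lags behind the carbon, so the guess that it would run ahead does not hold. Over the whole set, the four forming and breaking bonds have made 40% of their change in bond order on average. The calculation also gives a synchronicity of 0.75 at the transition state.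

For the energies a convention is needed: what follows is electronic energy at B3LYP-D3/TZVP in the gas phase wherever nothing else is named, with each barrier counted from the reactant as the data set optimised it on its own. The RGD1 data set reports no path followed from this saddle point at a DFT level; it assigned the saddle point to this reaction with a trained classifier; the energies, at B3LYP-D3/TZVP, are the set's own, and the bond orders and charges are ours, at B3LYP-D3(BJ)/def2-SVP on the set's geometries. The calculation gives a 77.1 kcal/mol barrier in electronic energy at B3LYP-D3/TZVP in the gas phase (above the reactant as the data set optimised it on its own). Between the two sides it gives a reaction energy of -4.8 kcal/mol in electronic energy at B3LYP-D3/TZVP in the gas phase (between the molecules of the two sides, each as the data set optimised it on its own). For the way back it gives a reverse barrier in electronic energy at B3LYP-D3/TZVP in the gas phase (above the product as the data set optimised it on its own) that comes to 81.9 kcal/mol.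

That leaves the verdicts, item by item. On the height: the blind forecast of 58.0 kcal/mol for the barrier in electronic energy at B3LYP-D3/TZVP in the gas phase (above the reactant as the data set optimised it on its own) was 19.1 kcal/mol too low. On the place of the saddle point between the two sides: the blind forecast that the transition state would be central holds: this is a central transition state. On the new bond to hydrogen: the blind forecast of 1.10 Å for O1-H2 at the transition state was 0.38 Å too short. On the old bond to hydrogen: the forecast of 1.38 Å for O2-H2 was 0.32 Å too long.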